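Student: If I quote a barrier for this cycloaddition, how much does the number depend on the level named beside it?

Tutor: Start with the structures. The diene `Cl/[CH:8]=[CH:3]/[CH:6]=[CH2:9]` carries a chlorine on C8, while its other end, C9, is a plain methylene carbon. The alkene `CC(=O)/[CH:4]=[CH:2]/Cl` has the acetyl group on C4 and a chlorine on C2. In the product `CC(=O)[C@H:4]1[C@@H:8](Cl)[CH:3]=[CH:6][CH2:9][C@@H:2]1Cl` two new bonds appear: C9-C2 forms and C8-C4 forms, so the two chlorine-bearing carbons do not join each other; C8 is joined to the acetyl-bearing C4. Of the old double bonds, C9-C6, C3-C8 and C2-C4 each drop to a single bond. C6-C3 rises to a double bond. At the saddle point the reacting atoms form a ring of six atoms, the approach is endo and the diene is s-cis. The saddle point and the minima on both sides were optimised at B3LYP-D3(BJ)/def2-SVP; every other level is a single point on those structures.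

What does the dispersion term do to the barrier? What does each change of level do to it? And how high is the barrier in each case?

A word on conventions: unless something else is named, an energy here is an electronic energy at B3LYP-D3(BJ)/def2-SVP in the gas phase, and a barrier is counted from the separated molecules.

As for the dispersion term, at B3LYP-D3(BJ)/def2-SVP, in electronic energy, the D3(BJ) dispersion term lowers the barrier, counted from the separated molecules, by 12.3 kcal/mol. Keeping this functional with its dispersion term and changing the basis set, in electronic energy in the gas phase, the change from B3LYP-D3(BJ)/def2-SVP to B3LYP-D3(BJ)/def2-TZVP//B3LYP-D3(BJ)/def2-SVP raises the barrier, counted from the separated molecules, by 5.0 kcal/mol. Next in line, in electronic energy in the gas phase, the change from B3LYP-D3(BJ)/def2-SVP to M06-2X/6-311+G(d,p)//B3LYP-D3(BJ)/def2-SVP raises the barrier, counted from the separated molecules, by 4.0 kcal/mol. Then, in electronic energy in the gas phase, the change from B3LYP-D3(BJ)/def2-SVP to PBE0-D3(BJ)/def2-SVP//B3LYP-D3(BJ)/def2-SVP lowers the barrier, counted from the separated molecules, by 1.6 kcal/mol. Finally, in electronic energy in the gas phase, the change from B3LYP-D3(BJ)/def2-SVP to ωB97M-V/def2-TZVP//B3LYP-D3(BJ)/def2-SVP raises the barrier, counted from the separated molecules, by 7.7 kcal/mol.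

Now the barriers themselves: keeping the structures of the saddle point and of the minima on both sides as B3LYP-D3(BJ)/def2-SVP gave them, the barrier in electronic energy above the separated molecules in the gas phase is 8.9 kcal/mol at B3LYP-D3(BJ)/def2-SVP, 21.2 kcal/mol at B3LYP/def2-SVP, 13.9 kcal/mol at B3LYP-D3(BJ)/def2-TZVP, 13.0 kcal/mol at M06-2X/6-311+G(d,p), 7.3 kcal/mol at PBE0-D3(BJ)/def2-SVP and 16.6 kcal/mol at ωB97M-V/def2-TZVP.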